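Notes to self on what "the barrier" of this cycloaddition means. Start from the drawings. The diene is `Cl[c:2]1[cH:4][cH:6][cH:7]o1`, a five-membered ring with one oxygen; C2 carries the chlorine and is joined to the ring oxygen, and C7 on the other side of that oxygen carries a hydrogen. The partner is `[CH2:8]=[CH:5]C=O`: C5 bears the aldehyde group, C8 is a plain methylene end. C2-C8 forms and C7-C5 forms. C2-C4, C6-C7 and C8-C5 each drop to a single bond. C4-C6 rises to a double bond. The product `O=C[C@H:5]1[CH2:8][C@@:2]2(Cl)[CH:4]=[CH:6][C@@H:7]1O2` is bicyclic, with the oxygen bridging C2 and C7 and the chlorine on a bridgehead. At the saddle point the reacting atoms make a ring of six atoms, endo, with the enal s-cis.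

What would one expect with no numbers at hand? The forecaster reasoned that the ring must give up its cyclic stabilisation, so the barrier should exceed that of an open-chain diene and the energy released should stay limited. The forecaster argued that the aldehyde group would make the alkene more reactive. The forecaster judged that the chlorine would push the diene neither way much, and, mistakenly, that a halogen on the bridgehead would cost the product some stability; a halogen there is known to stabilise a furan adduct relative to its reactants.

Convention before any energy: energies are given in electronic energy at ωB97M-V/def2-TZVP//B3LYP-D3(BJ)/def2-SVP in the gas phase, unless something else is named, and a barrier is counted from the separated molecules. In that convention the calculation gives a 17.6 kcal/mol barrier in electronic energy above the separated molecules at ωB97M-V/def2-TZVP//B3LYP-D3(BJ)/def2-SVP in the gas phase. On the height, the blind forecast of 19.0 kcal/mol for the barrier in electronic energy above the separated molecules at ωB97M-V/def2-TZVP//B3LYP-D3(BJ)/def2-SVP in the gas phase was 1.4 kcal/mol too high, which counts as a hit. The blind forecast of -14.0 kcal/mol for the reaction energy in electronic energy between the separate, relaxed molecules of the two sides at ωB97M-V/def2-TZVP//B3LYP-D3(BJ)/def2-SVP in the gas phase was 1.3 kcal/mol too high, which counts as a hit.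

Starting point of the count. The two partners form a complex on the way in, and from there the same saddle point stands as a 20.3 kcal/mol barrier in electronic energy above the complex of the two partners at ωB97M-V/def2-TZVP//B3LYP-D3(BJ)/def2-SVP in the gas phase. At the geometry's own level, counted from the complex of the two partners the barrier in electronic energy at B3LYP-D3(BJ)/def2-SVP in the gas phase is 4.7 kcal/mol higher than counted from the separated molecules. The depth of the complex is no sharp number here: in a double-zeta basis close partners borrow each other's basis functions, and that lowers both the complex and the transition state by a few kcal/mol against the separated molecules.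

Level of theory next, same geometries throughout: the barrier in electronic energy above the separated molecules in the gas phase, always with the saddle point and the minima on both sides as optimised at B3LYP-D3(BJ)/def2-SVP, comes to 12.9 kcal/mol at B3LYP-D3(BJ)/def2-SVP, 12.4 kcal/mol at B3LYP-D3(BJ)/6-31G(d), 14.9 kcal/mol at M06-2X/6-311+G(d,p), 17.6 kcal/mol at M06-2X/def2-TZVP and 17.6 kcal/mol at ωB97M-V/def2-TZVP. As shifts against the geometry's own level, set against B3LYP-D3(BJ)/def2-SVP, B3LYP-D3(BJ)/6-31G(d)//B3LYP-D3(BJ)/def2-SVP moves the barrier, counted from the separated molecules, by 0.5 kcal/mol, which counts as about the same, both in electronic energy in the gas phase. Then set against B3LYP-D3(BJ)/def2-SVP, M06-2X/6-311+G(d,p)//B3LYP-D3(BJ)/def2-SVP raises the barrier, counted from the separated molecules, by 2.0 kcal/mol, both in electronic energy in the gas phase. With the other basis for that functional, set against B3LYP-D3(BJ)/def2-SVP, M06-2X/def2-TZVP//B3LYP-D3(BJ)/def2-SVP raises the barrier, counted from the separated molecules, by 4.7 kcal/mol, both in electronic energy in the gas phase.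

Solvent models come at the end of my list. For acetonitrile, going from the gas phase to a conductor-like polarizable continuum model of acetonitrile at B3LYP-D3(BJ)/def2-SVP, in electronic energy, moves the barrier, counted from the separated molecules, by 0.0 kcal/mol, which counts as about the same, and going from the gas phase to the SMD (solvation model based on density) continuum model of acetonitrile at B3LYP-D3(BJ)/def2-SVP, in electronic energy, moves the barrier, counted from the separated molecules, by 0.6 kcal/mol, which counts as about the same. For toluene, going from the gas phase to a conductor-like polarizable continuum model of toluene at B3LYP-D3(BJ)/def2-SVP, in electronic energy, moves the barrier, counted from the separated molecules, by 0.0 kcal/mol, which counts as about the same, and going from the gas phase to the SMD (solvation model based on density) continuum model of toluene at B3LYP-D3(BJ)/def2-SVP, in electronic energy, moves the barrier, counted from the separated molecules, by 0.2 kcal/mol, which counts as about the same.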